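`Cl[C:5]#[N+:3][N-:6]c1ccccc1.C[C:9](c1ncco1)=[O:4]`

How do these two molecules join into the new ring, and how high is the barrier on the way?

The bonds to make are C5-O4 and N6-C9, in the reaction as drawn, `Cl[C:5]#[N+:3][N-:6]c1ccccc1.C[C:9](c1ncco1)=[O:4]>>C[C@@:9]1(c2ncco2)[N:6](c2ccccc2)[N:3]=[C:5](Cl)[O:4]1`, and no drawn bond breaks outright. Let us take it slowly, from the drawing. On the left stand two separate molecules. One holds C5, which carries the chlorine and is triply bonded to N3. N3 bears a positive formal charge and is joined to N6, which bears a negative formal charge and carries the phenyl ring. The other molecule holds C9, which carries a methyl group and the oxazole ring and is doubly bonded to O4.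

Now note which atom meets which: C5 bonds to O4, and N6 bonds to C9. On the right, C5 is bonded to the chlorine, to O4 and to N3, and C9 is bonded to O4 and to N6. N3 is still joined to N6, so a ring closes, and it holds five atoms: O4, C5, N3, N6 and C9. O4-C9 drops to a single bond. C5-N3, drawn triple on the left, stands double on the right. The substituents stay where they were: N6 keeps the phenyl ring, C9 keeps the methyl group and the oxazole ring, and C5 keeps the chlorine.

As drawn, from left to right, this step is a 1,3-dipolar cycloaddition of a nitrile imine to a carbonyl group.

To follow the path, we need two conventions. The setting, unless another is named: electronic energy, B3LYP-D3(BJ)/def2-SVP, the gas phase, with a barrier measured from the complex of the two partners. Also, by bond order is meant the Wiberg bond order in the IAO basis. The path runs in one stage.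

Now watch two pairs of atoms, C5 with O4 and N6 with C9. 3% into the stretch of the path in which the bonds change, the electronic energy at B3LYP-D3(BJ)/def2-SVP in the gas phase stands at 4.9 kcal/mol above the complex of the two partners; C5-O4 is 2.43 Å long (bond order 0.06), N6-C9 is 2.65 Å long (0.06).

Keep your eye on C5-O4 and N6-C9. Where does the transition state lie? The transition state comes at 35% of the stretch of the path in which the bonds change. Take C5-O4 and N6-C9 at that place. 35% into the stretch of the path in which the bonds change, the electronic energy at B3LYP-D3(BJ)/def2-SVP in the gas phase stands at 7.9 kcal/mol above the complex of the two partners; C5-O4 is 2.01 Å long (bond order 0.27), N6-C9 is 2.38 Å long (0.20).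

How high is the barrier? The climb comes out as a 7.9 kcal/mol barrier at B3LYP-D3(BJ)/def2-SVP in the gas phase, in electronic energy, above the complex of the two partners. Right beside it stands a 9.8 kcal/mol barrier at ωB97M-V/def2-TZVP//B3LYP-D3(BJ)/def2-SVP in the gas phase, in electronic energy, above the complex of the two partners.

Does the transition state count as early or late? Early or late is judged here by the bond orders: on average the two forming bonds have come 23% of their way at the transition state (early under 40%, late over 60%), which makes it early; the place on the way, in per cent of the stretch, is a second measure.

Go on along the path and return to C5-O4 and N6-C9. 51% into the stretch of the path in which the bonds change, the electronic energy at B3LYP-D3(BJ)/def2-SVP in the gas phase stands at 4.4 kcal/mol above the complex of the two partners; C5-O4 is 1.78 Å long (bond order 0.55), N6-C9 is 2.23 Å long (0.34). The path goes on beyond the point at 51% of that stretch: the energy there is still 45.8 kcal/mol above the minimum at the product end of the path. The calculation gives a reaction energy of -41.4 kcal/mol at B3LYP-D3(BJ)/def2-SVP in the gas phase, in electronic energy, between the minima at the two ends of the path. On the same geometries the more reliable ωB97M-V/def2-TZVP gives this step a reaction energy of -51.1 kcal/mol.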